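`COC(=O)[C@@H]1C[C@@H:6]2[CH:3]=[C:2](C(=O)OC)[C@H:9]1[O:4][C:8]2=O`

Start with the drawing. C9 carries the ring oxygen O4 and is bonded to C2, which bears an ester group; the other ring neighbour of C9 bears the second ester group. C6 carries the carbonyl carbon C8 and is bonded to C3, and C3 and C2 share the ring double bond. O4 and C8 form the lactone bridge.

The step as drawn: `COC(=O)[C@@H]1C[C@@H:6]2[CH:3]=[C:2](C(=O)OC)[C@H:9]1[O:4][C:8]2=O>>COC(=O)[C@@H]1C[CH:6]=[CH:3][C:2](C(=O)OC)=[CH:9]1.O=[C:8]=[O:4]`.

The step drawn here, read from left to right, is a retro-Diels-Alder loss of carbon dioxide from the bicyclic adduct of a 2-pyrone and an alkene.

C6-C8 and C9-O4 break. C6-C3 rises to a double bond, C2-C9 rises to a double bond and C3-C2 drops to a single bond, while O4-C8 gains double-bond character.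

The forecaster expected a downhill step from the release of stable linear carbon dioxide. It reasoned that breaking a strong carbon-oxygen bond and a carbon-carbon bond would keep that gain in check. The forecaster thought that the ester on C2 would stay conjugated with the new diene. The forecaster pictured both bonds breaking in one asynchronous thermally allowed event. It reasoned that the carbonyl at C8 would stabilise the charge separation from the polar C9-O4 bond. It argued that the C3-C2 double bond would give the forming diene a start.

Now for numbers. Unless something else is named, an energy here is an electronic energy at ωB97M-V/def2-TZVP on geometries from B3LYP-D3(BJ)/def2-SVP in the gas phase, and a barrier is counted from the reactant at its lowest located minimum. For this saddle point the calculation gives a barrier in electronic energy above the reactant at its lowest located minimum at ωB97M-V/def2-TZVP//B3LYP-D3(BJ)/def2-SVP in the gas phase that comes to 40.3 kcal/mol. The blind forecast of 30.0 kcal/mol for the barrier in electronic energy above the reactant at its lowest located minimum at ωB97M-V/def2-TZVP//B3LYP-D3(BJ)/def2-SVP in the gas phase came out 10.3 kcal/mol too low.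

Same saddle point, other kinds of energy. With zero-point energy included, the step has a barrier in electronic energy with zero-point energy above the reactant at its lowest located minimum at ωB97M-V/def2-TZVP//B3LYP-D3(BJ)/def2-SVP in the gas phase that comes to 37.5 kcal/mol. Enthalpy gives a barrier in enthalpy above the reactant at its lowest located minimum at ωB97M-V/def2-TZVP//B3LYP-D3(BJ)/def2-SVP in the gas phase that comes to 38.0 kcal/mol. Free energy comes next, with a barrier in free energy (harmonic, 1 atm) above the reactant at its lowest located minimum at ωB97M-V/def2-TZVP//B3LYP-D3(BJ)/def2-SVP in the gas phase that comes to 36.3 kcal/mol. The Grimme treatment of the low modes gives a barrier in free energy (low modes after Grimme, 1 atm) above the reactant at its lowest located minimum at ωB97M-V/def2-TZVP//B3LYP-D3(BJ)/def2-SVP in the gas phase that comes to 36.8 kcal/mol.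

A standard state names the reference concentration or pressure at which each dissolved species is counted in a free energy. Switching the harmonic free energy to the molar state gives a barrier in free energy (harmonic, 1 M) above the reactant at its lowest located minimum at ωB97M-V/def2-TZVP//B3LYP-D3(BJ)/def2-SVP in the gas phase that comes to 36.3 kcal/mol. The Grimme version on that state has a barrier in free energy (low modes after Grimme, 1 M) above the reactant at its lowest located minimum at ωB97M-V/def2-TZVP//B3LYP-D3(BJ)/def2-SVP in the gas phase that comes to 36.8 kcal/mol.

Now keep the geometries and swap the level. Side by side, the barrier in electronic energy above the reactant at its lowest located minimum in the gas phase, always with the saddle point and the minima on both sides as optimised at B3LYP-D3(BJ)/def2-SVP, comes to 34.3 kcal/mol at B3LYP-D3(BJ)/def2-SVP, 40.4 kcal/mol at M06-2X/6-311+G(d,p), 37.6 kcal/mol at ωB97X-D/6-311+G(d,p) and 40.3 kcal/mol at ωB97M-V/def2-TZVP. Set against the geometry's own level, in electronic energy in the gas phase, the change from B3LYP-D3(BJ)/def2-SVP to M06-2X/6-311+G(d,p)//B3LYP-D3(BJ)/def2-SVP raises the barrier, counted from the reactant at its lowest located minimum, by 6.1 kcal/mol. Likewise, in electronic energy in the gas phase, the change from B3LYP-D3(BJ)/def2-SVP to ωB97X-D/6-311+G(d,p)//B3LYP-D3(BJ)/def2-SVP raises the barrier, counted from the reactant at its lowest located minimum, by 3.3 kcal/mol.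

Continuum solvent comes last. Going from the gas phase to a conductor-like polarizable continuum model of acetonitrile at B3LYP-D3(BJ)/def2-SVP, in electronic energy, lowers the barrier, counted from the reactant at its lowest located minimum, by 1.2 kcal/mol. In the second model, going from the gas phase to the SMD (solvation model based on density) continuum model of acetonitrile at B3LYP-D3(BJ)/def2-SVP, in electronic energy, lowers the barrier, counted from the reactant at its lowest located minimum, by 1.1 kcal/mol. Then the other solvent: going from the gas phase to a conductor-like polarizable continuum model of toluene at B3LYP-D3(BJ)/def2-SVP, in electronic energy, moves the barrier, counted from the reactant at its lowest located minimum, by 0.6 kcal/mol, which counts as about the same. Again with the second model, going from the gas phase to the SMD (solvation model based on density) continuum model of toluene at B3LYP-D3(BJ)/def2-SVP, in electronic energy, moves the barrier, counted from the reactant at its lowest located minimum, by 0.6 kcal/mol, which counts as about the same.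

Where does the step lead? The path ends on a -5.4 kcal/mol reaction energy in electronic energy between the minima at the two ends of the path at B3LYP-D3(BJ)/def2-SVP in the gas phase. The step also has a -3.2 kcal/mol reaction energy in electronic energy between the minima at the two ends of the path at ωB97M-V/def2-TZVP//B3LYP-D3(BJ)/def2-SVP in the gas phase. The products come with a 0.6 kcal/mol reaction energy in electronic energy between the separate, relaxed molecules of the two sides at ωB97M-V/def2-TZVP//B3LYP-D3(BJ)/def2-SVP in the gas phase. The blind forecast of -15.0 kcal/mol for the reaction energy in electronic energy between the separate, relaxed molecules of the two sides at ωB97M-V/def2-TZVP//B3LYP-D3(BJ)/def2-SVP in the gas phase came out 15.6 kcal/mol too low.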